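`C[C:7]1=[CH:3][CH:1]=[CH:4]CC1.O=[N+]([O-])[C:5]#[C:2]C(F)(F)F>>C[C@:7]12CC[C@H:4]([CH:1]=[CH:3]1)[C:5]([N+](=O)[O-])=[C:2]2C(F)(F)F`

`Cl[C:7]1=[CH:3][CH:1]=[CH:4]CC1.O=[N+]([O-])[C:5]#[C:2]C(F)(F)F>>O=[N+]([O-])[C:5]1=[C:2](C(F)(F)F)[C@@:7]2(Cl)CC[C@@H:4]1[CH:1]=[CH:3]2`

Taken from left to right as drawn, each of the two reactions is a Diels-Alder reaction with an alkyne as the dienophile.

The single change between the two structures is the group on C7: a methyl group in the methyl member, a chloro group in the chloro member. The left-hand side of each member holds two molecules. One is a six-membered ring with double bonds at C7-C3 and C1-C4, a single bond at C3-C1, and two methylene carbons that link C4 back to C7. The other is an alkyne with a triple bond at C2-C5, a trifluoromethyl group on C2 and a nitro group on C5. The right-hand side of each member is one bicyclic molecule. Two bonds are new there: C7-C2 forms, and C4-C5 forms. They close a new six-membered ring of C7, C2, C5, C4, C1 and C3. C7-C3 drops to a single bond, and C1-C4 drops to a single bond. C3-C1 rises to a double bond. C2-C5 drops to a double bond. The changed group sits on C7 on both sides, directly on an atom whose bonds change. On the left-hand side, C7 carries that group, a methylene carbon and the double bond to C3. On the right-hand side, C7 carries that group, the methylene carbon, C3 and C2, each by a single bond.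

Gas phase and electronic energy are common to the four reaction energies; either member's reaction energy is a difference between the separate, relaxed molecules of the two sides: right-hand side less left-hand side; at neither level is a structure relaxed again: reactants and products stand as optimised at B3LYP-D3(BJ)/def2-SVP; two reaction energies within 1.0 kcal/mol of each other are too close to call; otherwise the more negative one is named as the lower.

At M06-2X/def2-TZVP, -69.1 kcal/mol is computed as the reaction energy of the methyl member, -65.0 kcal/mol as that of the chloro member: a difference of 4.1 kcal/mol, and the methyl member lies lower.

Taken at ωB97M-V/def2-TZVP, the reaction energy is -72.8 kcal/mol in the methyl member's case and -69.2 kcal/mol in the chloro member's: a difference of 3.6 kcal/mol, and the methyl member lies lower.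

Subtracting the methyl member's reaction energy from the chloro member's gives the energy of a formal exchange: the chloro member's reaction forwards, the methyl member's backwards.

The methyl member's reaction energy shifts by -3.7 kcal/mol between M06-2X/def2-TZVP and ωB97M-V/def2-TZVP; the chloro member's shifts by -4.2 kcal/mol; the difference was +4.1 kcal/mol and becomes +3.6 kcal/mol: a change of 0.5 kcal/mol.

In this class, where 112 pairs of 157 reactions are counted, the median shift of a reaction energy is 3.9 kcal/mol in size, the median change of a difference 0.2 kcal/mol; eight in ten differences change by 0.5 kcal/mol or less; 89 pairs can be ranked at M06-2X/def2-TZVP, and at ωB97M-V/def2-TZVP the ranking is unchanged in 83, reversed in none and lost, as too close, in 6; this pair was itself counted for the class.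

If a pair is a new one of this class, take the difference at ωB97M-V/def2-TZVP to be its value at M06-2X/def2-TZVP: within 0.5 kcal/mol of that value eight times out of ten; the lower member stays the lower in 83 of 89 pairs that can be ranked; a difference changes by 0.2 kcal/mol in the median, a reaction energy on its own shifts by 3.9 kcal/mol: at least twice as much; the accuracy of either level is not what these counts test.

Carried over unchanged, this pair's difference would be off by 0.5 kcal/mol, within the 0.5 kcal/mol allowed; the ranking is the same both times: the methyl member lies lower at M06-2X/def2-TZVP and at ωB97M-V/def2-TZVP.

How often such an estimate holds was counted on some computed cases of the class; for further cases it may hold less often.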